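Which bonds have to be made and broken in `CCC/[CH:3]=[CH:9]/[CH2:4][N+:6](C)(C)[O-:2]>>CCC[C@H:3]([CH:9]=[CH2:4])[O:2][N:6](C)C`? You have to make C3-O2 and break C4-N6. The step drawn here, read from left to right, is a [2,3]-Meisenheimer rearrangement of an allylic amine oxide.

Start at the nitrogen of the reactant. What does N6 carry? It carries two methyl groups, the oxygen O2 and the methylene carbon C4, and the drawing gives it a formal positive charge, with a formal negative charge on O2. C4 links N6 to C9, and C9, which bears one hydrogen, is doubly bonded to C3. What sits on C3? A propyl chain, drawn trans to C4 across the double bond, and one hydrogen. Walk from O2 to C3 along the bonds of the reactant and you pass N6, C4 and C9.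

What is new in the product? With the new bond C3-O2, C3 is a stereocentre bearing the propyl chain, a hydrogen, O2 and C9. C3-C9 drops to a single bond, and C9-C4 rises to a double bond, with C4 now a methylene end. N6 bears its two methyl groups and O2, and the product carries no formal charge.

Both barriers are electronic energies in the gas phase, counted from the reactant at its lowest located minimum, on geometries from B3LYP-D3(BJ)/def2-SVP. 10.3 kcal/mol at B3LYP/def2-SVP, 10.8 kcal/mol at B3LYP-D3(BJ)/def2-SVP: this step's barrier moves by +0.5 kcal/mol between the two. Among the 91 steps of its class computed alike the median move is -0.5 kcal/mol; between -1.2 kcal/mol and +0.2 kcal/mol lie eight of ten: this step lies over the upper end of that span. A small median move, -0.5 kcal/mol: the allowance is what to mind; take what B3LYP/def2-SVP gives for the barrier of a next step computed alike, add the class's median, and the result estimates the B3LYP-D3(BJ)/def2-SVP barrier within an allowance of 0.7 kcal/mol: among the steps counted the allowance covered eight of ten or more. Left as it stands, this step's 10.3 kcal/mol at B3LYP/def2-SVP lies 0.5 kcal/mol from its barrier at B3LYP-D3(BJ)/def2-SVP; the sum with the median, 9.8 kcal/mol, is 1.0 kcal/mol off, outside the allowance; for this one step adding the median widens the miss. This step is itself among the 91 steps counted. On the same geometries the more reliable ωB97M-V/def2-TZVP gives this step a barrier of 19.8 kcal/mol.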